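The groups on and next to the reacting atoms can be read off the reaction as drawn, `CO[B:3](OC)[CH2:1]/[CH:8]=[CH:2]/C.C[CH:9]=[O:4]>>CO[B:3](OC)[O:4][C@@H:9](C)[C@@H:2](C)[CH:8]=[CH2:1]`. The boron compound, `CO[B:3](OC)[CH2:1]/[CH:8]=[CH:2]/C`, is a boronic ester: B3 carries two methoxy groups and, as its third substituent, the methylene carbon C1. C1 is joined to C8, and C8 is doubly bonded to C2. C8 bears one hydrogen, while C2 bears one hydrogen and a methyl group. The double bond is drawn trans, with C1 and that methyl group across it from each other. The other molecule, `C[CH:9]=[O:4]`, is acetaldehyde: its carbonyl carbon C9 carries a methyl group and a hydrogen and is doubly bonded to O4. The product, `CO[B:3](OC)[O:4][C@@H:9](C)[C@@H:2](C)[CH:8]=[CH2:1]`, is a borate ester, in which B3 carries three oxygen atoms: the two methoxy oxygens and O4. O4 is bonded to C9, and C9 is joined to C2, which also carries a vinyl group made up of C8 and the terminal methylene C1. In the product C9 and C2 are neighbouring stereocentres, each drawn with a defined configuration, and each carries a methyl group and a hydrogen.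

As drawn, from left to right, this step is an allylboration of an aldehyde.

Between the two ends of the step, two bonds form and one breaks. C2-C9 forms, a new carbon-carbon bond that joins the methyl-bearing alkene carbon of the boron compound to the carbonyl carbon. B3-O4 forms, a new bond between boron and the carbonyl oxygen. C1-B3 breaks, and the methylene carbon loses its link to boron. Three other bonds change their order in the same step: C8-C1 rises to a double bond, C2-C8 drops to a single bond and O4-C9 drops to a single bond. The carbon-carbon double bond therefore stands at the other end of the three-carbon unit in the product, and the carbonyl group is gone. The bonds to the two methoxy groups and to the two methyl groups stand outside the list of changes. At the saddle point the reacting atoms C1, B3, O4, C9, C2 and C8 form a ring of six atoms, a chair. The drawn structures give the two ends of the path and the bonds that differ between them; the energies and the position of the saddle point along the path come from the calculation.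

Energies are electronic, at B3LYP-D3(BJ)/def2-SVP in the gas phase, counted from the complex of the two partners; how far a bond has come means the share made of its change in Wiberg bond order between the path's two ends. 10.6 kcal/mol up to the saddle point, -31.5 kcal/mol from end to end of the path. At the saddle point C2-C9 measures 2.28 Å (bond order 0.29), B3-O4 measures 1.59 Å (bond order 0.66) and C1-B3 measures 1.72 Å (bond order 0.70). At the saddle point the three forming and breaking bonds have come 38% of their way on the mean; its class, 67 steps computed alike, has a median of 38%, with eight of ten from 29% to 45%: this step lies inside that span. Of these steps the half with a reaction energy of -36.4 kcal/mol or under has its saddle points at a median of 34%, the other half at 43%: in this class the bonds have come less far at the saddle points of the more downhill steps; this step is of the less downhill half. Beside two other classes computed alike, from the most downhill on, each with its median reaction energy and the median of how far the bonds have come at its saddle points: this step's class, 67 steps: -36.4 kcal/mol, 38%; a rearrangement of an isocyanide to a nitrile, 195 steps: -19.3 kcal/mol, 61%; a loss of carbon monoxide from a furan-2,3-dione to an alpha-oxoketene, 158 steps: +18.8 kcal/mol, 69%. A next step of this step's class has 9 points to allow for around the class's median: eight of ten or more of its steps keep within that; less far the more downhill that next step is.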